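`CCOc1ccc(-[c:1]2[n:6][n:9][n:8](C)[n:4]2)cc1`

The bonds at stake are C1-N6 and N8-N9, in the reaction `CCOc1ccc(-[c:1]2[n:6][n:9][n:8](C)[n:4]2)cc1>>CCOc1ccc([C:1]#[N+:4][N-:8]C)cc1.[N:6]#[N:9]`. As drawn, from left to right, this step is a loss of dinitrogen from a 2-substituted tetrazole to a nitrile imine. The reactant `CCOc1ccc(-[c:1]2[n:6][n:9][n:8](C)[n:4]2)cc1` is built on a five-membered ring of one carbon and four nitrogens, running C1, N6, N9, N8, N4 and back to C1. C1 carries a benzene ring through a carbon-carbon single bond, and that benzene ring has an ethoxy group at the para position, opposite the point of attachment. N8 carries a methyl group, the one substituent on the nitrogens of the ring, and N4, N6 and N9 carry nothing beyond their ring neighbours. The drawing of the reactant has no formal charges. C1-N6 breaks and N8-N9 breaks, and the step makes no bond between atoms that were apart. N6 and N9, bonded to each other in the ring, leave as the pair `N#N`, drawn with a triple bond between them. The other product, `CCOc1ccc([C:1]#[N+:4][N-:8]C)cc1`, is an open chain in which C1 is drawn with a triple bond to N4. N4 bears a formal positive charge and is joined by a single bond to N8, which bears a formal negative charge. The geometries are those optimised in the gas phase, and a solvent model enters by single-point energies on them; one level serves throughout, B3LYP-D3(BJ)/def2-SVP, and the energies are electronic; the zero of every barrier is the reactant at its lowest located minimum. This step's barrier stands at 43.9 kcal/mol in the gas phase and at 46.9 kcal/mol in a conductor-like polarizable continuum model of acetonitrile: the change of medium shifts the barrier by +3.0 kcal/mol. With 274 steps of this class counted, this change of medium moves the barrier by +3.0 kcal/mol in the median; +1.0 kcal/mol to +3.6 kcal/mol covers eight of ten steps; this step is one of the counted; it lies within that span. Turning to a further step of this class, the barrier in the conductor-like model of acetonitrile is estimated as the one in the gas phase plus 3.0 kcal/mol, plus or minus 2.0 kcal/mol, the farthest that the span runs from its median; the margin tells how well the one medium's barrier can stand in for the other's, nothing on the continuum model's accuracy; the margin of this class is larger than half of its median shift (2.0 kcal/mol against 3.0 kcal/mol): in eight of ten counted steps the barrier shifts the same way, by +1.0 kcal/mol at one end and +3.6 kcal/mol at the other. For the step at hand, 43.9 kcal/mol plus 3.0 kcal/mol gives 46.9 kcal/mol, the very value computed in the conductor-like model of acetonitrile, to the tenth; with nothing added the gap would be 3.0 kcal/mol.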